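`[CH:4]#[N+:9][CH2-:5].C[C:7](C(F)(F)F)=[CH2:3]`

At the alkene's reacting atoms, C3 is a methylene end with two hydrogens, and its neighbour C7 carries a methyl group and a trifluoromethyl group; at the other partner, C4 bears one hydrogen and C5 is a methylene carbon, as the reaction shows: `[CH:4]#[N+:9][CH2-:5].C[C:7](C(F)(F)F)=[CH2:3]>>C[C@:7]1(C(F)(F)F)[CH2:5][N:9]=[CH:4][CH2:3]1`. As drawn, from left to right, this step is a 1,3-dipolar cycloaddition of a nitrile ylide to an alkene. The nitrile ylide is a chain of three heavy atoms: C4 is triple-bonded to N9, which carries the formal positive charge, and N9 is singly bonded to C5, which carries the formal negative charge. The alkene has its double bond between C3 and C7. C4-C3 forms, joining the hydrogen-bearing end of the ylide to the methylene end of the alkene. C5-C7 forms, joining the methylene carbon of the ylide to the carbon with the two groups. C3-C7 drops to a single bond. The carbon-nitrogen triple bond of the ylide is drawn as a double bond in the product, where no formal charge remains. The product contains a five-membered ring with N9 as its one nitrogen. C7 has four different substituents in the product and is drawn as a stereocentre. All barriers rest on electronic energies from B3LYP-D3(BJ)/def2-SVP; no structure was relaxed in a solvent model: each such model acts on the gas-phase geometries as they are; the zero of every barrier is the separated molecules. For this step the calculation gives a barrier of 2.0 kcal/mol in the gas phase and of 2.9 kcal/mol in a conductor-like polarizable continuum model of toluene, and the shift is +0.9 kcal/mol. Across the 166 steps counted in this class, the median shift of the barrier is +1.0 kcal/mol; eight of ten lie between +0.5 kcal/mol and +1.5 kcal/mol; this step belongs to those counted and lies within that span. If a further step of this class is in question, the estimate of the barrier in the conductor-like model of toluene is the value in the gas phase plus 1.0 kcal/mol, plus or minus 0.5 kcal/mol, the span's greatest distance from the median; the margin speaks of the shift alone and leaves open whether the continuum model is right. Taking this step as the case, 2.0 kcal/mol plus 1.0 kcal/mol is 3.0 kcal/mol; computed in the conductor-like model of toluene, the barrier is 2.9 kcal/mol; the two lie 0.1 kcal/mol apart, inside the margin; the barrier in the gas phase, left as it is, lies 0.9 kcal/mol from the value computed in the conductor-like model of toluene.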